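The trifluoromethyl member: `COC[N:2]=[N+:1]=[N-:3].FC(F)(F)C[C:7]#[CH:9]>>COC[n:2]1[n:1][n:3][cH:9][c:7]1CC(F)(F)F`

The trifluoromethoxy member: `COC[N:2]=[N+:1]=[N-:3].FC(F)(F)OC[C:7]#[CH:9]>>COC[n:2]1[n:1][n:3][cH:9][c:7]1COC(F)(F)F`

As drawn, from left to right, either reaction is a 1,3-dipolar cycloaddition of an azide to an alkyne.

One swap separates the two: on the methylene carbon of the alkyne, the trifluoromethyl member carries a trifluoromethyl group, and the trifluoromethoxy member carries a trifluoromethoxy group, joined through its oxygen. Everything else is shared. The azide is the same molecule in both, methoxymethyl azide: N2 bears the methoxymethyl group, N1 is the central nitrogen with the formal plus charge, and N3 is the terminal nitrogen with the formal minus charge. Each alkyne is terminal: C9 bears the hydrogen, C7 bears the methylene carbon. In both reactions N2-C7 forms and N3-C9 forms, and nothing breaks as drawn. The methylene carbon lies between the changed group and C7, so that group stands not on a reacting atom but on a neighbour of one. Each product is a triazole, a five-membered ring of three nitrogens and two carbons. Going round it: N2, N1, N3, C9, C7. N2 keeps the methoxymethyl group, C9 keeps its hydrogen, and C7 keeps the methylene carbon with the changed group on it, so the two substituents end up on adjacent ring atoms.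

The energies in both media rest on the geometries optimised in the gas phase; a gap is called only where it is larger than 1.0 kcal/mol; either member's barrier starts from the separated molecules; the kind of energy and the level stay the same throughout: electronic energy, at B3LYP-D3(BJ)/def2-SVP.

The barriers in the gas phase are 12.6 kcal/mol for the trifluoromethyl member and 9.5 kcal/mol for the trifluoromethoxy member; the gap is 3.1 kcal/mol, and the lower barrier is the trifluoromethoxy member's.

For the trifluoromethyl member the barrier in a conductor-like polarizable continuum model of toluene is 13.8 kcal/mol, for the trifluoromethoxy member it is 11.1 kcal/mol; the trifluoromethoxy member's is the lower by 2.7 kcal/mol.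

From the gas phase to the conductor-like model of toluene the trifluoromethyl member's barrier moves by +1.2 kcal/mol and the trifluoromethoxy member's by +1.6 kcal/mol: the gap (the trifluoromethoxy member's barrier less the trifluoromethyl member's) goes from -3.1 kcal/mol to -2.7 kcal/mol and so moves by 0.4 kcal/mol.

Across 420 counted pairs of 327 reactions in this class, barriers move by 1.2 kcal/mol in the median, gaps by 0.2 kcal/mol, each taken without its sign; in eight of ten pairs the gap moves by 0.5 kcal/mol at most; the order that is called in the gas phase, in 226 pairs, stands in the conductor-like model of toluene in 201, is turned round in none and is too close to call in 25; this pair is among those counted.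

With a further pair of the class in view, the gap in the conductor-like model of toluene is usually found within 0.5 kcal/mol of the gap in the gas phase; a single barrier is another matter: its median move, 1.2 kcal/mol, is at least twice the gap's, 0.2 kcal/mol; how true the continuum model is lies outside these numbers.

With 0.4 kcal/mol, the move of this pair's gap lies within the 0.5 kcal/mol that eight of ten keep; the trifluoromethoxy member has the lower barrier in the gas phase and in the conductor-like model of toluene alike: the order holds.

How often such an estimate holds was counted on some computed cases of the class; for further cases it may hold less often.

Outside that comparison, on the same geometries, the more reliable ωB97M-V/def2-TZVP gives gas-phase barriers of 18.9 kcal/mol for the trifluoromethyl member and 16.7 kcal/mol for the trifluoromethoxy member.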